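Which bonds change in the step `O=[C:9]=[CH:1]Br.COC[CH:4]=[O:7]>>COC[C@H:4]1[C@H:1](Br)[C:9](=O)[O:7]1`, and how high is its barrier?

On the ketene, C1 carries a bromine and a hydrogen, and C9 next to it carries one oxygen, doubly bonded, so that C9 stands between two double bonds. On the aldehyde, C4 carries a hydrogen and a methoxymethyl group, whose methylene joins C4 to the ether oxygen, and O7 is the carbonyl oxygen, bonded to C4 alone. The bromine thus stands directly on a reacting carbon, and the methoxymethyl group does too, with its ether oxygen one atom removed from C4.

The product as drawn holds a four-membered ring of three carbons and one oxygen, with a carbonyl group on one ring carbon, and nothing has left either partner. Going round that ring by the labels, O7 is bonded to C9, C9 to C1, C1 to C4, and C4 back to O7. The carbon with the bromine has become bonded to the aldehyde carbon, and the ketene's carbonyl carbon to the aldehyde oxygen. Two new bonds close the ring and no bond breaks outright, while two double bonds of the partners become single bonds. The oxygen outside the ring stays doubly bonded to C9. The product is a lactone. C1 now has four different neighbours: bromine, hydrogen, C9 and C4. C4 has hydrogen, the methoxymethyl group, O7 and C1. The product is drawn with both as stereocentres.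

The height of the step comes from a calculation. Energies are electronic, at B3LYP-D3(BJ)/def2-SVP; the barrier is counted from the complex of the two partners; each number in a solvent rests on single points at the gas-phase geometries and is set against the gas phase; 0.5 kcal/mol or less counts as about the same. The step has a barrier of 19.6 kcal/mol in the gas phase in the calculation. In the conductor-like model acetonitrile lowers the barrier by 1.8 kcal/mol and toluene lowers it by 0.9 kcal/mol. In SMD acetonitrile lowers the barrier by 2.7 kcal/mol and toluene lowers it by 1.4 kcal/mol. Between the conductor-like model and SMD the barrier differs most for acetonitrile: by 0.9 kcal/mol, SMD's being the lower. The charges are IAO charges. The labelled atoms are C1, the carbon bearing bromine, C9, the ketene carbon doubly bonded to oxygen, C4, the aldehyde carbon, and O7, the aldehyde oxygen; at them C1-C4 forms, C9-O7 forms, C1-C9 drops to a single bond and C4-O7 drops to a single bond. Signs aside, the labelled atoms bear about as much charge at the transition state as at the reactant end of the path. Take 100 steps computed alike whose labelled atoms bear about as much charge, signs aside, at the transition state: acetonitrile in the conductor-like model lowers the barrier in 51 of them, leaves it about the same in 33 and raises it in 16; this step is among the 51 with the lower barrier; in SMD acetonitrile lowers this step's barrier.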